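`C[C@@:6]12C[C@@H](C(N)=O)[C@@H:5]([CH:1]=[N:3]1)[N:4]=[N:9]2>>C[C:6]1=[N:3][CH:1]=[CH:5][C@H](C(N)=O)C1.[N:4]#[N:9]`

`C[C@:6]12C[C@H](C3CC3)[C@H:5]([CH:1]=[N:3]1)[N:4]=[N:9]2>>C[C:6]1=[N:3][CH:1]=[CH:5][C@@H](C2CC2)C1.[N:4]#[N:9]`

The pair shown is made of two reactions of a single class: each time, from left to right as drawn, a retro-Diels-Alder loss of dinitrogen from the bridged adduct of an azine and an alkene or allene.

The same six labelled atoms carry the change in the carbamoyl member and in the cyclopropyl member. The left-hand side of each member is one bridged bicyclic molecule with the bridgehead carbons C5 and C6, and C6 bears a methyl group. Three two-atom bridges join the bridgeheads: the doubly bonded pair C1 and N3, the doubly bonded pair N4 and N9, and a pair of unlabelled carbons, one methine and one methylene. The right-hand side of each member is two molecules: a six-membered ring with one nitrogen atom, and dinitrogen. The bonds C6-N9 and N4-C5 are gone on the right-hand side. C6-N3 rises to a double bond, and C5-C1 rises to a double bond. C1-N3 drops to a single bond, and N9-N4, drawn double on the left, is a triple bond on the right. The one changed group is the carbamoyl group in the carbamoyl member and the cyclopropyl group in the cyclopropyl member. On the left-hand side it stands on the unlabelled methine carbon, next to C5, with the methylene carbon between that methine and C6. On the right-hand side it stands on that same carbon, again next to C5 and separated from C6 by the methylene carbon.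

Which member has the lower, that is the more negative, reaction energy is said only for differences above 1.0 kcal/mol; neither the kind of energy nor the level changes: each number is an electronic reaction energy at B3LYP-D3(BJ)/def2-SVP; the structures of reactants and products were optimised once, in the gas phase, and both media use them; both reaction energies are defined alike: the difference between the separate, relaxed molecules of the two sides, with the left-hand side subtracted.

The carbamoyl member has a reaction energy of -33.5 kcal/mol in the gas phase, the cyclopropyl member one of -31.5 kcal/mol; the difference comes to 2.0 kcal/mol, and the lower value belongs to the carbamoyl member.

The reaction energies in a conductor-like polarizable continuum model of toluene are -31.4 kcal/mol (the carbamoyl member) and -30.0 kcal/mol (the cyclopropyl member), so that the carbamoyl member lies 1.4 kcal/mol lower.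

The cyclopropyl member's reaction energy less the carbamoyl member's equals the energy of an exchange on paper, in which the cyclopropyl member's reaction runs forwards and the carbamoyl member's backwards.

On going from the gas phase to the conductor-like model of toluene the reaction energy of the carbamoyl member shifts by +2.1 kcal/mol, the one of the cyclopropyl member by +1.5 kcal/mol; that takes the difference from +2.0 kcal/mol to +1.4 kcal/mol: a change of 0.6 kcal/mol.

For this class the count runs over 416 pairs, which draw on 385 reactions: a reaction energy shifts by 1.3 kcal/mol in the median, a difference by 0.2 kcal/mol (sizes only); eight in ten differences change by 0.4 kcal/mol at most; a lower member is named in the gas phase in 191 pairs; in the conductor-like model of toluene that member stays lower in 179, gives way in none, and the call is too close in 12; the pairs counted for the class include this pair.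

For a pair of the class that was not counted, no correction is applied: the difference in the gas phase is taken over in the conductor-like model of toluene, and eight times out of ten that misses by 0.4 kcal/mol or less; in 179 of the 191 ranked pairs the lower member stays the same; one reaction energy alone shifts by 1.3 kcal/mol in the median, at least double the 0.2 kcal/mol of a difference; what is measured is the change of medium, not the error of the continuum model.

Carried over unchanged, this pair's difference would be off by 0.6 kcal/mol, outside the 0.4 kcal/mol allowed; in the gas phase as in the conductor-like model of toluene, the lower reaction energy belongs to the carbamoyl member.

How often such an estimate holds was counted on some computed cases of the class; for further cases it may hold less often.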